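Notes for later, on one step. The forecaster could see the two structures, the bonds that change, the level and the medium, and that was all: it had no energy, no length and no charge from the calculation in front of it. The step as drawn is `c1ccc([C:2]#[N+:7][S-:9])cc1.CC[C:4]#[C:1]C>>CC[c:4]1[s:9][n:7][c:2](-c2ccccc2)[c:1]1C`. The step drawn here, read from left to right, is a 1,3-dipolar cycloaddition of a nitrile sulfide to an alkyne. Partner A is `[S-:9][N+:7]#[C:2]c1ccccc1`, which bears C2, N7 and S9, and partner B is `C[C:1]#[C:4]CC`, which bears C1 and C4.

Reading the drawing first. In partner A, C2 carries the phenyl ring and is triple-bonded to N7, and N7 is bonded to the terminal S9, with a formal positive charge on N7 and a formal negative charge on S9. In partner B, C1 and C4 are joined by the triple bond, C1 carries a methyl group and C4 an ethyl group. The drawing joins C2 to C1 and S9 to C4, so two bonds form. C2-N7 and C1-C4 are drawn triple on the left and as ring bonds on the right. The product is a five-membered ring carrying phenyl, methyl and ethyl groups.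

From that the forecaster reasoned toward a barrier. It thought partner A a very reactive dipole, with the phenyl ring on C2 only slightly tempering it. The forecaster expected a strongly downhill step, because the product would be an aromatic ring, and that should keep the barrier down. An internal alkyne with only alkyl groups should be a sluggish partner, and that should push the barrier back up. From these two pulls the forecaster inferred one figure for the barrier above the complex of the two partners.

For the lengths, the forecaster reasoned that sulfur forms long bonds and that its end of the dipole is diffuse. S9-C4 should therefore stay the longer contact at the transition state, and C2-C1 should be the shorter one. For the look of the transition state, the forecaster expected an early saddle point because the step should be so strongly downhill. Both new bonds should then stand far from their final lengths.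

On to the calculation, energy first. Here the level is ωB97M-V/def2-TZVP//B3LYP-D3(BJ)/def2-SVP in the gas phase, energies are told in enthalpy and a barrier is measured from the complex of the two partners, save where something else is named. For the step as a whole the calculation gives a -74.4 kcal/mol reaction energy between the minima at the two ends of the path, in enthalpy at ωB97M-V/def2-TZVP//B3LYP-D3(BJ)/def2-SVP in the gas phase. The climb to the saddle point comes out as a 19.9 kcal/mol barrier above the complex of the two partners, in enthalpy at ωB97M-V/def2-TZVP//B3LYP-D3(BJ)/def2-SVP in the gas phase. The blind forecast of 15.0 kcal/mol for the barrier in enthalpy above the complex of the two partners at ωB97M-V/def2-TZVP//B3LYP-D3(BJ)/def2-SVP in the gas phase was 4.9 kcal/mol too low. The path has a single stage.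

Now the two contacts that become the new ring bonds. The optimised structure has C2-C1 measuring 2.32 Å at the transition state, against C2-C1 measuring 1.45 Å at the product end of the path. The blind forecast of 2.28 Å for C2-C1 at the transition state was 0.04 Å too short, which counts as a hit. The sulfur side of the ring shows S9-C4 measuring 2.69 Å, against S9-C4 measuring 1.73 Å at the product end of the path. The blind forecast of 2.58 Å for S9-C4 at the transition state was 0.11 Å too short, which counts as a hit.

What about the frontier orbitals of the separate partners? Partner A has the HOMO of partner A at -5.7 eV at B3LYP-D3(BJ)/def2-SVP and the LUMO of partner A at -1.9 eV at B3LYP-D3(BJ)/def2-SVP. Partner B has the HOMO of partner B at -6.7 eV at B3LYP-D3(BJ)/def2-SVP and the LUMO of partner B at 1.2 eV at B3LYP-D3(BJ)/def2-SVP. Paired across the two molecules, the gap from the HOMO of partner B to the LUMO of partner A at B3LYP-D3(BJ)/def2-SVP, 4.8 eV, is smaller than the gap from the HOMO of partner A to the LUMO of partner B at B3LYP-D3(BJ)/def2-SVP, 7.0 eV.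

For the bonding, charges are IAO charges and bond orders are Wiberg bond orders in the IAO basis, at B3LYP-D3(BJ)/def2-SVP. Charges come first, each beside the same atom's value at the start. On the sulfur end of partner A, the calculation has -0.10 e on S9 at the reactant end of the path, then 0.02 e on S9 at the transition state. The carbon end of partner A shows 0.12 e on C2 at the reactant end of the path, then 0.11 e on C2 at the transition state. In partner B the methyl-bearing carbon shows -0.07 e on C1 at the reactant end of the path, then -0.10 e on C1 at the transition state. The ethyl-bearing carbon shows -0.07 e on C4 at the reactant end of the path, then -0.04 e on C4 at the transition state.

Then the triple bonds of the drawing: the saddle point has a bond order of 2.17 for C2-N7 and a bond order of 2.52 for C1-C4. For the two new bonds, the bond order of C2-C1 at the transition state, 0.23, and that of S9-C4, 0.23, are about the same. How far have they come on the way to the product? C2-C1 has covered 19% of the way to its product bond order at the transition state, and S9-C4 has covered 20% of the way to its product bond order. S9-C4 and C2-C1 are about equally far along at the transition state, with a synchronicity of 0.98 at the transition state. The two forming bonds have made 20% of their change in bond order on average at the transition state. The blind forecast that the transition state would be early holds: the saddle point is early.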